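What stands at the reactant end of the path, before any bond has started to change? Two molecules, and the reaction as drawn joins them: `FC(F)[C:4]#[N+:5][S-:3].C[C:6](C)=[CH:9]c1ncco1>>C[C:6]1(C)[C:4](C(F)F)=[N:5][S:3][C@@H:9]1c1ncco1`.

The step drawn here, read from left to right, is a 1,3-dipolar cycloaddition of a nitrile sulfide to an alkene.

Which atoms of the nitrile sulfide take part? Its chain runs C4, N5, S3. C4 is joined to N5 by a triple bond. N5 carries the formal positive charge, and S3, bonded to N5 alone, carries the formal negative charge. The two ends of this chain of three atoms are C4 and S3.

What sits on that chain? C4 carries a difluoromethyl group, a carbon bearing two fluorines and one hydrogen. N5 and S3 carry no substituent.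

Which atoms of the alkene take part? Its double bond runs between C6 and C9. C6 carries two methyl groups and no hydrogen. C9 carries one hydrogen and an oxazole ring, attached through the ring carbon that stands between the ring nitrogen and the ring oxygen.

Which end meets which? C4 meets C6, and S3 meets C9. The new bonds are C4-C6 and S3-C9: two bonds form, and none breaks outright.

What becomes of the bonds already there? C4-N5 drops to a double bond. C6-C9 drops to a single bond. N5 and S3 stay joined, and the drawn product shows neither of them with a formal charge.

What stands at the ends of each new bond? At C4-C6, the difluoromethyl group is on C4 and the two methyl groups are on C6, which in the product has four carbon neighbours. At S3-C9, the oxazole ring and the hydrogen are on C9, and S3 bears nothing beyond N5.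

What does the product look like? The drawn product holds a five-membered ring that runs C4, N5, S3, C9, C6 and back to C4. C9 is drawn with a defined configuration. The oxazole ring stands on C9 as a substituent, and its own bonds are untouched by these changes.

A bond's progress is the share made of its change in Wiberg bond order from end to end of the path; the energies, electronic, in the gas phase, at B3LYP-D3(BJ)/def2-SVP, count from the complex of the two partners. This step's barrier is 10.2 kcal/mol and its reaction energy -37.0 kcal/mol. The saddle point has C4-C6 at 2.22 Å (bond order 0.29) and S3-C9 at 2.92 Å (bond order 0.19).

At the saddle point the two forming bonds have come 25% of their way on the mean; its class, 410 steps computed alike, has a median of 27%, with eight of ten from 22% to 32%: this step lies inside that span. Of these steps the half with a reaction energy of -33.6 kcal/mol or under has its saddle points at a median of 26%, the other half at 29%: in this class the bonds have come less far at the saddle points of the more downhill steps; this step is of the more downhill half. Three classes computed alike, in the order of their median reaction energies, each with that median and with the median of how far the bonds have come at its saddle points: this step's own class, 410 steps: -33.6 kcal/mol, 27%; 174 steps of the kind a 6 pi electrocyclic ring closure: -22.7 kcal/mol, 40%; 90 steps of the kind a retro-Diels-Alder loss of an alkyne from a 7-oxanorbornadiene to a furan: +11.2 kcal/mol, 60%. Eight of ten or more of the steps of this step's class keep within 5 points of its median; allow for as much on a next step of the class; less far the more downhill that next step is. With the geometries unchanged, a better level, ωB97M-V/def2-TZVP, gives this step a barrier of 14.5 kcal/mol and a reaction energy of -49.0 kcal/mol. At ωB97M-V/def2-TZVP the median reaction energy for this step's class would be about -44 kcal/mol in place of -33.6 kcal/mol.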